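As drawn in `[H]/N=[C:6](C)\[C:2](C)=N\[H].C[NH:7]N>>[H]/N=[C:2](\C)[N:7](C)N.[H]/N=[CH:6]/C`, each of C2 and C6 bears a methyl group and an imine nitrogen that carries one hydrogen, and N7 bears a methyl group, an amino group and H7. This step is classed by the bonds that change in it: a carbon-hydrogen bond forms, a carbon-nitrogen bond forms, a carbon-carbon bond breaks and a hydrogen-nitrogen bond breaks; the other members are steps that start from two molecules, taken from a public data set and computed anew, that share this pattern. Of a structure only the changing bonds, and which of them have an atom in common, decide on membership; 10 non-hydrogen atoms is the largest member's size. One partner, `[H]/N=[C:6](C)\[C:2](C)=N\[H]`, is a chain of four carbons whose two inner carbons, C2 and C6, are each double-bonded to nitrogen and are joined to each other by the single bond C6-C2. The other partner, `C[NH:7]N`, is methylhydrazine: a nitrogen-nitrogen single bond with N7 as its methylated end and the amino group at the far end. H7 is the one hydrogen on N7. In this step C6-C2 breaks and N7-H7 breaks. C6 and C2 are neighbours, as are N7 and H7, and the two new bonds link these pairs crosswise: N7-C2 forms and H7-C6 forms. At the saddle point the reacting atoms C6, C2, N7 and H7 form a ring of four atoms. What is new in `[H]/N=[C:2](\C)[N:7](C)N` is the N7-C2 bond: C2 now bears N7, and N7, with its hydrogen gone, bears C2, a methyl group and the amino group. What is new in `[H]/N=[CH:6]/C` is the H7-C6 bond: C6 now bears the former H7 where it bore C2. Both barriers count from the separated molecules, at B3LYP-D3(BJ)/def2-SVP, with geometries and harmonic frequencies of that level, as ideal gases at 298.15 K and 1 atm each; in this class two molecules meet at the saddle point. To the electronic barrier are added the changes in zero-point energy and thermal enthalpy and the entropy term, which is minus the temperature times the change in entropy. For this step the calculation gives 62.1 kcal/mol in electronic energy and 72.8 kcal/mol in free energy: its correction is +10.7 kcal/mol. The entropy term alone comes to +12.3 kcal/mol: at the saddle point two molecules move as one unit, and free motion has turned into vibration. Four in five of 88 counted steps of the class show a correction from +8.3 kcal/mol to +11.2 kcal/mol, median +9.7 kcal/mol; this step's correction lies inside that range. The rule to carry over: electronic barrier plus 9.7 kcal/mol gives the barrier in free energy, within 1.5 kcal/mol for at least four in five counted steps. For this step the sum is 71.8 kcal/mol, the computed barrier 72.8 kcal/mol: a gap of 1.0 kcal/mol, inside the margin.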